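`[CH2:3]=[CH2:1].C[CH:8](N)[CH:5](N)O`

Six atoms make up the ring in which everything changes: C1 and C3 of the alkene `C=C`, C5 and C8 of its partner `C[CH:8](N)[CH:5](N)O`, and the two hydrogens H5 and H8 that sit between them. The labelled reaction is `[CH2:3]=[CH2:1].C[CH:8](N)[CH:5](N)O>>[CH3:1][CH3:3].C/[C:8](N)=[C:5](\N)O`. In the reactants H5 is bonded to C5 and H8 to C8; in the products the former H5 is bonded to C1 and the former H8 to C3. Two bonds to hydrogen therefore form, C1-H5 and C3-H8, and two break, C5-H5 and C8-H8. In the drawn structures C5-C8 rises to a double bond and C1-C3 drops to a single bond, so that ethane and an alkene bearing four substituents stand on the product side.

The two carbons that give up hydrogen are not alike. C5 carries an amino group and a hydroxyl group; C8 carries an amino group and a methyl group. The two carbons of ethene, by contrast, are equivalent as drawn. This leaves open questions. Are the two hydrogens shared out evenly at the saddle point, or is one transfer further along than the other, and if so which? Where does the saddle point stand between the two sides? How high is the barrier?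

The RGD1 data set gives the saddle point and the energies: electronic energies at B3LYP-D3/TZVP in the gas phase, each side as the set optimised it, each molecule on its own. Ours, on the set's geometries, are the bond orders (Wiberg, IAO basis) and the IAO charges, at B3LYP-D3(BJ)/def2-SVP. The set assigned the saddle point to this reaction with a trained classifier, and it reports no path followed from it at a DFT level.

The distances in the ring give the geometry of the two transfers, and the optimised saddle point has C1-H5 at 1.24 Å and C3-H8 at 1.66 Å and C5-H5 at 1.54 Å and C8-H8 at 1.21 Å at the transition state. For a comparison of the two hydrogens the bond orders serve as the common scale. On the two new bonds, C1-H5 has made 66% of its change in bond order, whereas C3-H8 has made 29% of its change in bond order. On the two bonds being given up, C5-H5 has made 67% of its change in bond order, and C8-H8 has made 30% of its change in bond order. Across the two hydrogens, C1-H5 is further along than C8-H8 at the transition state, and at the transition state, C3-H8 is less advanced than C5-H5. The unevenness is condensed in a synchronicity of 0.74 at the transition state. As to the position of the saddle point, the four forming and breaking bonds have made 48% of their change in bond order on average at the transition state, and the saddle point is central.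

The energies come next. The double hydrogen transfer has a barrier of 43.5 kcal/mol above the separate reactants. The comparison of the two sides comes out as a reaction energy of -10.1 kcal/mol. For the way back the data set implies a reverse barrier above the separate products that comes to 53.6 kcal/mol. A second calculation, at the more reliable ωB97M-V/def2-TZVP//B3LYP-D3(BJ)/def2-SVP and with each molecule at its lowest located minimum, gives this step a forward barrier of 51.9 kcal/mol.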